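In `FC(F)[C:1]#[CH:6].C[S:4][OH:8]>>C[S@:4](/[CH:6]=[CH:1]/C(F)F)=[O:8]`, the alkyne carbon C1 carries a difluoromethyl group and the terminal alkyne carbon C6 carries one hydrogen, while in the sulfenic acid S4 carries a methyl group and O8, and O8 carries H8. The step drawn here, read from left to right, is a syn addition of a sulfenic acid to an alkyne over five centres, giving the vinyl sulfoxide. The O8-H8 bond breaks, and H8 passes to C1, where the C1-H8 bond forms. In the same step the C6-S4 bond forms, and the triple bond C1-C6 becomes a double bond. In the product, C1 bears the former H8 and the difluoromethyl group, C6 bears S4 and one hydrogen, and S4 is a stereocentre with its oxygen now drawn doubly bonded. The sulfur and the difluoromethyl group are drawn on opposite sides of the carbon-carbon double bond. On geometries from B3LYP-D3(BJ)/def2-SVP throughout: electronic energies in the gas phase, with barriers from the separated molecules. 4.5 kcal/mol at B3LYP-D3(BJ)/def2-SVP, 9.7 kcal/mol at ωB97M-V/def2-TZVP: this step's barrier moves by +5.2 kcal/mol between the two. In its class, 338 steps computed alike, the same change comes to +6.1 kcal/mol in the median and to between +5.4 kcal/mol and +6.8 kcal/mol in eight of ten: this step lies under the lower end of that span. On a next step computed alike the B3LYP-D3(BJ)/def2-SVP barrier and the class's median together estimate the barrier that ωB97M-V/def2-TZVP would give, allowance 0.7 kcal/mol: it held in eight of ten or more of these steps. With no median added, this step's two barriers, 4.5 kcal/mol and 9.7 kcal/mol, are 5.2 kcal/mol apart; adding the median gives 10.6 kcal/mol and leaves 0.9 kcal/mol: outside the allowance. The 338 steps counted include this step.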